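`CO[B:4](OC)[C@@H:8]1[CH:5]=[CH:3][CH:6]=[C:2]1C>>CO[B:4](OC)[C@H:5]1[CH:8]=[C:2](C)[CH:6]=[CH:3]1`

`CO[B:4](OC)[C@H:8]1[CH:5]=[CH:3][CH:6]=[C:2]1c1ccncc1>>CO[B:4](OC)[C@@H:5]1[CH:8]=[C:2](c2ccncc2)[CH:6]=[CH:3]1`

The pair shown is made of two reactions of a single class: from left to right as drawn, a [1,5]-sigmatropic shift of a boryl group around a cyclopentadiene ring each time.

One swap separates the two drawings: the group on C2 is a methyl in the methyl member and a pyridine ring, joined through the carbon opposite its nitrogen, in the 4-pyridyl member. The atom labels run the same way in both members, so I write the bookkeeping once.

Left-hand side: a cyclopentadiene whose saturated ring carbon, C8, holds one hydrogen and the boron atom B4, and B4 carries two methoxy groups. Right-hand side: again a cyclopentadiene, but now C5 is the saturated ring carbon, with one hydrogen and B4 with its two methoxy groups.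

Bonds, comparing the two sides: B4-C5 forms and B4-C8 breaks. In the ring, C8-C2 rises to a double bond and C3-C6 rises to a double bond, while C5-C3 drops to a single bond and C6-C2 drops to a single bond.

Where the swapped group sits: on C2 on both sides, so it is attached to an atom at one end of C8-C2 and of C6-C2. As for the boron bonds, on the left-hand side C2 is bonded directly to C8, which puts the group next to the carbon that gives up B4. On the right-hand side the group is further off from boron: C2 is two bonds from C5, by way of C8.

At neither level is a structure relaxed again: reactants and products stand as optimised at B3LYP-D3(BJ)/def2-SVP; only the level changes; the reaction energies stay electronic and in the gas phase; one definition serves both members: right-hand side less left-hand side, taken between the reactant and the product, each at its lowest located minimum; lower means more negative or less positive, and a lower member is named only where the two differ by more than 1.0 kcal/mol.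

The methyl member has a reaction energy of -0.1 kcal/mol at B3LYP/def2-SVP, the 4-pyridyl member one of 1.9 kcal/mol, so that the methyl member lies 2.0 kcal/mol lower.

At B3LYP-D3(BJ)/def2-SVP, 0.6 kcal/mol is computed as the reaction energy of the methyl member, 3.6 kcal/mol as that of the 4-pyridyl member: a difference of 3.0 kcal/mol, and the methyl member lies lower.

Subtracting the methyl member's reaction energy from the 4-pyridyl member's gives the energy of a formal exchange: the 4-pyridyl member's reaction forwards, the methyl member's backwards.

On going from B3LYP/def2-SVP to B3LYP-D3(BJ)/def2-SVP the reaction energy of the methyl member shifts by +0.7 kcal/mol, the one of the 4-pyridyl member by +1.7 kcal/mol; the difference reads +2.0 kcal/mol at B3LYP/def2-SVP and +3.0 kcal/mol at B3LYP-D3(BJ)/def2-SVP and so changes by 1.0 kcal/mol.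

From 53 reactions of this class 71 pairs were formed and counted: the median shift of a reaction energy is 1.2 kcal/mol in size, the median change of a difference 0.5 kcal/mol; eight in ten differences change by 0.9 kcal/mol or less; ranking is possible at B3LYP/def2-SVP for 41 pairs: at B3LYP-D3(BJ)/def2-SVP the ranking comes out the same in 36, opposite in none, too close to call in 5; this pair was itself counted.

If the pair is a new one of this class, carry the difference at B3LYP/def2-SVP over unchanged; eight times out of ten the difference at B3LYP-D3(BJ)/def2-SVP lies within 0.9 kcal/mol of that; of the 41 ranked pairs the ranking survives in 36; the 0.5 kcal/mol of a difference compares with 1.2 kcal/mol for a reaction energy on its own: at least double; the counts compare one setting with the other and give no verdict on either level.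

Held against that rule, this pair's difference changes by 1.0 kcal/mol, outside the rule's 0.9 kcal/mol; the methyl member stays the lower member, at B3LYP/def2-SVP and at B3LYP-D3(BJ)/def2-SVP.

How often such an estimate holds was counted on some computed cases of the class; for further cases it may hold less often.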